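`CC(C)(C)C#Cc1cc([N:4](C(=O)[C@H]2CC[C@H](C)CC2)[C@@H:5]2[CH2:7][CH2:6][C@@H:2]([OH:1])[CH2:3][CH2:8]2)c(C(=O)O)s1`

Look first at what hangs on the ring. Nitrogen N4 carries an acyl group ending in a methylcyclohexane, and it also carries a thiophene whose neighbouring carbon holds a carboxylic acid and whose far end holds an alkyne capped by a tert-butyl group. N4 is bonded to C5, and across the ring from it, on C2, sits the hydroxyl oxygen O1. Here is the whole molecule:

`CC(C)(C)C#Cc1cc([N:4](C(=O)[C@H]2CC[C@H](C)CC2)[C@@H:5]2[CH2:7][CH2:6][C@@H:2]([OH:1])[CH2:3][CH2:8]2)c(C(=O)O)s1`

The atoms in motion are the ring members themselves; the path around runs C5-C8, C8-C3, C3-C2, C2-C6, C6-C7 and back to C5. The step is a cyclohexane ring moving out of its chair. The chair is the one in which N4 on C5 is equatorial and O1 on C2 is equatorial. The energies and geometries rest on OrbMol v2, which is a neural network potential.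

The forecaster saw only the drawing and the motion. The forecaster reasoned that the groups on C5 and C2 lay trans and free of axial crowding, which made the parent cyclohexane's chair-to-twist-boat profile the natural baseline. It judged, mistakenly, that these substituents at opposite ring positions could both stay pseudo-equatorial in a twist form (as they are trans, either one turns pseudo-axial or both turn isoclinal), so the end point was not expected to pay a large new steric penalty. The hydroxyl O1 seemed small and remote, too far away and on the wrong face to stabilise the twist-boat through a strong hydrogen bond to the amide carbonyl or the acid. The main disturbance was placed at N4, a bulky, fully substituted amide nitrogen, since flattening the ring around C5 altered its contacts and added a little strain, though rotation of the groups was thought to relieve most of it. The distant methylcyclohexane and alkyne were treated as spectators. The forecaster therefore settled on a barrier and an end point each slightly above the parent ring's.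

The calculation followed the ring out of that chair. The potential was built to copy ωB97M-V/def2-TZVPD. From the chair the ring moves to a twist-boat. Gas-phase electronic energy is meant, counted from the starting form. The path crosses a saddle point 11.2 kcal/mol above the start. The path began from one initial conformer. For the barrier the guess was 10.8 kcal/mol, 0.4 kcal/mol too low. The second minimum sits 4.9 kcal/mol above the first. The profile also carries a return barrier of 6.3 kcal/mol. On the end minus the start the forecaster gave 5.8 kcal/mol, which is 0.9 kcal/mol too high. The ring's puckering amplitude goes from 0.58 Å in the chair to 0.59 Å at the transition state and to 0.78 Å in the twist-boat. This is the first leg of a ring inversion; the way on to the other chair was not computed.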